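At the reactant end of the path stands `CC(C)[N:2](N)[O:4][CH:7](C)C`. N2 carries an isopropyl group, an amino group and O4, and O4 in turn carries C7, the central carbon of a second isopropyl group. N2 and C7 share no bond here; O4 lies between them.

The product is `CC(C)[N+:2](N)([O-:4])[CH:7](C)C`. In it C7 is attached to N2, which now has four substituents and a formal positive charge, while O4 keeps only its bond to N2 and has a formal negative charge. Two bonds change in this step. C7-O4 breaks. C7-N2 forms. The isopropyl group moves from oxygen to the neighbouring nitrogen, and N2, O4 and C7 are the only reacting atoms.

What remains open? Where do N2, O4 and C7 stand at the start of the stretch in which the bonds change, and what is the energy there? Does the path have one stage or several? Where on it does the transition state lie? How high is the barrier?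

Two conventions are needed for what comes next. For the energies, barriers are counted from the minimum at the reactant end of the path; unless something else is named they are given in electronic energy, in the gas phase, at B3LYP-D3(BJ)/def2-SVP. For the bonds, the bond orders are of Wiberg's kind, in the IAO basis.

Look at the three reacting atoms near the start of the stretch, and at the two distances from C7. The calculation finds that at 4% of the stretch of the path in which the bonds change the electronic energy at B3LYP-D3(BJ)/def2-SVP in the gas phase is 34.6 kcal/mol above the minimum at the reactant end of the path, with C7-N2 at 2.10 Å (bond order 0.02), C7-O4 at 1.61 Å (0.85).

How many stages does the path have from here to the product end? In the calculation, the path has a single stage.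

Where is the top of that path? Computed along the stretch, the transition state comes at 71% of the stretch of the path in which the bonds change. As for its character, judged by how far the bond changes have come, the transition state is late.

How far along does each of the two bonds reach the midpoint of its own change? For the bond to oxygen, C7-O4 is half changed at 56% of the stretch of the path in which the bonds change. For the bond to nitrogen, C7-N2 is half changed at 70% of that stretch.

Now look at the same three atoms just beyond the top, again at the two distances from C7 and at their bond orders. There, at 73% of the stretch of the path in which the bonds change the electronic energy at B3LYP-D3(BJ)/def2-SVP in the gas phase is 74.9 kcal/mol above the minimum at the reactant end of the path, with C7-N2 at 1.91 Å (bond order 0.48), C7-O4 at 1.99 Å (0.28).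

The last question is the height of the climb. The path's own top corresponds to a barrier of 75.0 kcal/mol in electronic energy above the minimum at the reactant end of the path at B3LYP-D3(BJ)/def2-SVP in the gas phase. A single-point energy on the same geometries yields a barrier of 74.4 kcal/mol in electronic energy above the minimum at the reactant end of the path at ωB97M-V/def2-TZVP//B3LYP-D3(BJ)/def2-SVP in the gas phase.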